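Bonds to make and break in `C[SiH:3](C)[C@H:8]1[CH:4]=[CH:1][CH:9]=[C:6]1c1ccccc1>>C[SiH:3](C)[C@@:6]1(c2ccccc2)[CH:8]=[CH:4][CH:1]=[CH:9]1`: Si3-C6 forms and Si3-C8 breaks. Silicon itself stays as it is, with its two methyl groups and its hydrogen, so the dimethylsilyl group trades one ring carbon for another.

Walk round the reactant ring to keep the labels straight. C8 carries Si3 and a hydrogen, and it is the one saturated carbon of the five-membered ring. From C8 go to C4, across a double bond to C1, on to C9, across a double bond to C6, and back to C8. C6 carries the phenyl group and no hydrogen. C6 and C8 are direct neighbours, so the silyl group crosses one ring bond and lands on the carbon that bears the phenyl group.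

Now the double bonds. C6 holds three neighbours in the reactant: the phenyl carbon, C8 and C9. With Si3 added it has four, all through single bonds, so C6-C9 drops to a single bond. C8 loses silicon and keeps its hydrogen, and C8-C4 rises to a double bond. C1-C4 drops to a single bond, and C9-C1 rises to a double bond. Check the product by counting: the ring still has five atoms and two double bonds, now C8-C4 and C9-C1, linked through C1-C4. C6 is the saturated ring carbon, and it bears both the silyl and the phenyl group.

So two bonds at silicon change and four ring bonds swap order, all in the same step. How high is the pass for the silyl group between C8 and C6?

No structure was relaxed in a solvent: each number there rests on single points at the gas-phase geometries and is set against the gas phase; energies are electronic, at B3LYP-D3(BJ)/def2-SVP, the barrier counted from the minimum at the reactant end of the path; 0.5 kcal/mol or less counts as about the same. For this shift of Si3 the calculation finds a barrier of 17.4 kcal/mol in the gas phase. Acetonitrile lowers the barrier by 0.1 kcal/mol in the conductor-like model and lowers it by 0.1 kcal/mol in SMD: both count as about the same as in the gas phase. Toluene lowers the barrier by 0.1 kcal/mol in the conductor-like model and raises it by 0.2 kcal/mol in SMD: both count as about the same as in the gas phase. Acetonitrile and toluene leave the barrier about where the other does, 0.0 kcal/mol apart, both in the conductor-like model. By charge is meant the IAO charge. The labelled atoms are Si3 and the ring carbons C1, C4, C6, C8 and C9: Si3-C6 forms, Si3-C8 breaks, C8-C4 and C9-C1 rise to double bonds, and C6-C9 and C1-C4 drop to single bonds. The labelled atoms bear about as much charge, whatever its sign, at the transition state as at the reactant end of the path. Take 100 steps computed alike whose labelled atoms bear about as much charge, signs aside, at the transition state: acetonitrile in the conductor-like model lowers the barrier in 46 of them, leaves it about the same in 36 and raises it in 18; this step is among the 36 with about the same barrier; in SMD acetonitrile leaves this step's barrier about the same.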